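The first look falls on `CC[B:1](CC)[CH2:9]/[CH:8]=[CH:6]/OC>>CC[B:1](CC)[C@@H:6](OC)[CH:8]=[CH2:9]`. The forecaster thought that boron would walk from one end of the allyl unit to the other while the double bond would migrate the opposite way. The step drawn here, read from left to right, is a 1,3-borotropic shift of an allylboron compound.

What do the drawn structures fix? B1 carries two ethyl groups and is bonded to C9, a methylene end. C9 is joined to C8, and a double bond links C8 to C6, which bears the methoxy group. On the product side B1 is bonded to C6, which keeps the methoxy group, and C8 and C9 share the double bond. B1-C6 forms and B1-C9 breaks. C9-C8 rises to a double bond and C8-C6 drops to a single bond.

What should make such a walk possible, and how high should the climb be? The forecaster reasoned that boron's empty p orbital would accept density from the allyl pi system while the old bond would let go. It argued that the methoxy group should pull in two directions. Its conjugation with the double bond between C8 and C6 should stabilize the reactant and would be lost in the product. The oxygen should also stabilize positive character at C6 in the bridged transition state. The forecaster judged that these effects would roughly cancel. It inferred a value for the barrier from that balance.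

And the shape of the transition state? The forecaster reasoned that C6 would be the more cation-like terminus. It concluded that B1-C6 should be somewhat longer than B1-C9 at the transition state. It pictured an asymmetric bridge that would still lie about midway between the two minima.

What does the calculation make of the saddle point itself? The optimised structure carries a single imaginary frequency of 274i cm-1. The path has a single stage. Of the stretching of the two forming and breaking bonds in the imaginary mode, B1-C9 makes up 82%.

How high is the climb? The setting, unless another is named: electronic energy, ωB97M-V/def2-TZVP//B3LYP-D3(BJ)/def2-SVP, the gas phase, with a barrier measured from the minimum at the reactant end of the path. The surrounding medium comes up for inspection next. Going from the gas phase to the SMD (solvation model based on density) continuum model of acetonitrile at B3LYP-D3(BJ)/def2-SVP, in electronic energy, moves the barrier, counted from the reactant at its lowest located minimum, by 0.1 kcal/mol: the two values count as about the same. For the second medium, going from the gas phase to the SMD (solvation model based on density) continuum model of toluene at B3LYP-D3(BJ)/def2-SVP, in electronic energy, moves the barrier, counted from the reactant at its lowest located minimum, by 0.1 kcal/mol: the two values count as about the same. Then the methods, one beside the other. Level after level on the same structures (the saddle point and the minima on both sides, from B3LYP-D3(BJ)/def2-SVP), the barrier in electronic energy above the minimum at the reactant end of the path in the gas phase reads 15.7 kcal/mol at B3LYP-D3(BJ)/def2-SVP, 17.7 kcal/mol at B3LYP-D3(BJ)/def2-TZVP, 10.2 kcal/mol at M06-2X/6-31G(d), 12.3 kcal/mol at PBE0-D3(BJ)/def2-TZVP and 13.0 kcal/mol at ωB97M-V/def2-TZVP. The blind forecast of 14.0 kcal/mol for the barrier in electronic energy above the minimum at the reactant end of the path at ωB97M-V/def2-TZVP//B3LYP-D3(BJ)/def2-SVP in the gas phase lies 1.0 kcal/mol over the calculated value and counts as a hit. The step as a whole carries a reaction energy of 5.2 kcal/mol at ωB97M-V/def2-TZVP//B3LYP-D3(BJ)/def2-SVP in the gas phase, in electronic energy, between the minima at the two ends of the path.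

Where do the two boron bonds stand at the saddle point? On the side that boron leaves, the path begins with B1-C9 measuring 1.58 Å at the reactant end of the path and reaches B1-C9 measuring 1.96 Å at the transition state. The forecast of 2.05 Å for B1-C9 is 0.09 Å longer than the calculated value and counts as a hit. On the side that boron joins, the path ends with B1-C6 measuring 1.60 Å at the product end of the path, and the saddle point has B1-C6 measuring 1.74 Å at the transition state. The forecast of 2.25 Å for B1-C6 is 0.51 Å longer than the calculated value. The guess that B1-C6 would be longer than B1-C9 at the transition state does not hold: it is the shorter of the two.

What happens to the charge on the atoms of the old bond? Charges are IAO charges and bond orders are Wiberg bond orders in the IAO basis, at B3LYP-D3(BJ)/def2-SVP. The migrating atom goes from B1 with a charge of 0.33 e at the reactant end of the path to B1 with a charge of 0.15 e at the transition state. The carbon that it leaves goes from C9 with a charge of -0.37 e at the reactant end of the path to C9 with a charge of -0.29 e at the transition state.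

How far has each bond come? The saddle point has B1-C6 with a bond order of 0.67 and B1-C9 with a bond order of 0.50. Among the allyl carbons it has C9-C8 with a bond order of 1.38 and C8-C6 with a bond order of 1.16. B1-C6 stands at 70% of its change in bond order, and B1-C9 stands at 52% of its change in bond order. At the transition state, B1-C9 is less advanced than B1-C6. The step has a synchronicity of 0.85 at the transition state. The two forming and breaking bonds have made 61% of their change in bond order on average at the transition state. The blind forecast that the transition state would be central does not hold: this is a late transition state.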